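In `CC1(C(F)(F)F)CC[C:7](=[O+:2][O-:9])CC1>>CC1(C(F)(F)F)CC[C:7]2(CC1)[O:2][O:9]2` the bond to be made is C7-O9, and C7-O2 drops to a single bond. The two oxygens stay bonded to each other on both sides.

Read the left side with care. C7 is a ring carbon of a six-membered carbocycle and carries a double bond to O2. O2 bears a formal positive charge and O9 a formal negative charge, and O9 stands at the open end of the chain that starts at C7. The ring carbon opposite C7 bears a methyl group and a trifluoromethyl group, on both sides of the drawing alike.

Now read the right side the same way. C7, O2 and O9 form a three-membered ring, and C7 belongs to both rings as a spiro centre. Both formal charges are gone. The drawing gives two ends and nothing between them, and a sceptic takes nothing between them on trust.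

The step drawn here, read from left to right, is a closure of a carbonyl oxide to a dioxirane.

Each number needs its conditions. Here the level is B3LYP-D3(BJ)/def2-SVP in the gas phase, energies are told in electronic energy and a barrier is measured from the minimum at the reactant end of the path, save where something else is named. For the bonds, by bond order is meant the Wiberg bond order in the IAO basis.

Where does the transition state lie? 2% of the stretch of the path in which the bonds change lies before the transition state. How far has the bond change come at that transition state? Judged by how far the bond change has come at the transition state, 7% (under 40% early, over 60% late), the transition state is early; the per cent of the stretch says where it lies on the way, which is another measure.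

How far apart do C7 and O9 stand at the first point to check? 2% of the way along the stretch of the path in which the bonds change, the electronic energy at B3LYP-D3(BJ)/def2-SVP in the gas phase lies 22.6 kcal/mol above the minimum at the reactant end of the path; C7-O9 measures 2.02 Å (bond order 0.35).

How high is the climb to the transition state? The calculation gives a barrier of 22.6 kcal/mol above the minimum at the reactant end of the path, in electronic energy at B3LYP-D3(BJ)/def2-SVP in the gas phase. Beside it stands a barrier of 19.9 kcal/mol above the minimum at the reactant end of the path, in electronic energy at ωB97M-V/def2-TZVP//B3LYP-D3(BJ)/def2-SVP in the gas phase.

Along the path the bonds change in one stage. At what point of the stretch has C7-O9 changed by half? C7-O9 is half changed at 40% of the stretch of the path in which the bonds change.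

And what separates C7 from O9 at the last point to check? 98% of the way along the stretch of the path in which the bonds change, the electronic energy at B3LYP-D3(BJ)/def2-SVP in the gas phase lies 10.6 kcal/mol below the minimum at the reactant end of the path; C7-O9 measures 1.47 Å (bond order 0.88).

A caution: the point at 98% of that stretch is not the path's end: its energy stands 10.5 kcal/mol above the minimum at the product end of the path. The step as drawn carries a reaction energy of -21.1 kcal/mol between the minima at the two ends of the path, in electronic energy at B3LYP-D3(BJ)/def2-SVP in the gas phase.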